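One group changes between the two structures, and nothing else. The oxazol-2-yl member starts from `C#Cc1ncco1`. The 3-cyanophenyl member starts from `C#Cc1cccc(C#N)c1`. Both meet `C=[N+]=[N-]`. I write the reaction out with its labels: `[CH2:2]=[N+:3]=[N-:7].c1coc([C:6]#[CH:5])n1>>c1coc([C:6]2=[CH:5][N:7]=[N:3][CH2:2]2)n1`.

Now I read it. C2 is the carbon of the three-atom chain, N3 its middle nitrogen, N7 its end nitrogen. C6 and C5 are the two carbons of the triple bond, and C5 carries the hydrogen. C2-C6 forms. N7-C5 forms. Those two bonds close a ring of five atoms, with C2, N3, N7, C5 and C6 in it. The varied group sits on C6 itself, an atom that gains a bond. C5 is its neighbour, and N7-C5 forms one atom away from the group.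

I put my questions down now. How high is the barrier in each member? What happens at C2-C6, the bond on the carbon that holds the group? What happens at N7-C5, the next bond along? Where does each step end?

I need energies now. The setting, unless another is named: electronic energy, ωB97M-V/def2-TZVP//B3LYP-D3(BJ)/def2-SVP, the gas phase, with a barrier measured from the separated molecules. I set the two barriers side by side at once. From the oxazol-2-yl member to the 3-cyanophenyl member the barrier in electronic energy above the separated molecules at ωB97M-V/def2-TZVP//B3LYP-D3(BJ)/def2-SVP in the gas phase goes up by 5.9 kcal/mol, from 11.1 kcal/mol to 17.0 kcal/mol.

Now I go to the two transition states. Charges are IAO charges and bond orders are Wiberg bond orders in the IAO basis, at B3LYP-D3(BJ)/def2-SVP. I take C2-C6 as the bond at the changed atom, then N7-C5 as the next bond to ask about. How far has each come, member against member? And what charges sit on C2, N7 and C5? The two members are about the same in the share of its change in bond order that C2-C6 has made, the share of its change in bond order that N7-C5 has made, the charge on C2, the charge on N7 and the charge on C5, all at the transition state. I take that as the finding for both bonds and move on.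

One reacting atom is still open: C6, the carbon with the group. What charge sits on it? The charge on C6 at the transition state of the oxazol-2-yl member, -0.09 e, is more negative than that at the transition state of the 3-cyanophenyl member, -0.06 e.

Now the 3-cyanophenyl member alone. How do its two new bonds stand against each other? C2-C6 and N7-C5 are about equally far along at the transition state of the 3-cyanophenyl member. Where do the two saddle points lie on the path? The transition state is early in both members.

That leaves the end of the step. I compare the two sides of each reaction. The reaction energy in electronic energy between the separate, relaxed molecules of the two sides at ωB97M-V/def2-TZVP//B3LYP-D3(BJ)/def2-SVP in the gas phase for the oxazol-2-yl member, -61.7 kcal/mol, is lower than that for the 3-cyanophenyl member, -56.3 kcal/mol. I finish with a second pair of barriers: the barrier in electronic energy above the separated molecules at B3LYP-D3(BJ)/def2-SVP in the gas phase for the 3-cyanophenyl member, 14.0 kcal/mol, is higher than that for the oxazol-2-yl member, 8.0 kcal/mol.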